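`CC(C)C/[C:5](C)=[S+:4]/[O-:7].N#C[C:6]#[C:1]C#N`

The ring of atoms in which the bonds change has five members at the saddle point: C5, S4, O7, C1 and C6. They belong to this reaction: `CC(C)C/[C:5](C)=[S+:4]/[O-:7].N#C[C:6]#[C:1]C#N>>CC(C)C[C@:5]1(C)[S:4][O:7][C:1](C#N)=[C:6]1C#N`. The step drawn here, read from left to right, is a 1,3-dipolar cycloaddition of a sulfine (a thiocarbonyl oxide) to an alkyne.

What is the sulfine? Its central atom is S4, which carries a formal positive charge and is joined to O7, which carries a formal negative charge. S4 is double-bonded to C5. C5 bears two carbon substituents, a methyl group and an isobutyl group, and the bonds to both stay as drawn. The chain of three atoms C5, S4 and O7 is the part of this molecule that reacts.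

What is the alkyne? Two carbons, C1 and C6, are joined by a triple bond, and each bears one cyano group. The molecule holds no hydrogen atom and is symmetric as drawn: the labels alone tell its two alkyne carbons apart.

Which bonds form? Two: C5-C6, joining the carbon end of the sulfine to one alkyne carbon, and O7-C1, joining the oxygen end to the other.

Which of the bonds already present change? C5-S4, a double bond as drawn, drops to a single bond. C6-C1, a triple bond as drawn, drops to a double bond. S4-O7 is drawn as a single bond on both sides of the arrow.

What is new in the product? It is a five-membered ring in which sulfur and oxygen are neighbours. C1 now bears O7 and its cyano group, C6 bears C5 and its cyano group, and C5, with S4, C6, the methyl group and the isobutyl group, is a stereocentre, drawn as one configuration. Neither S4 nor O7 carries a formal charge.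

Counted from the separated molecules; in this class two molecules meet at the saddle point; all at B3LYP-D3(BJ)/def2-SVP in the gas phase, the geometries and harmonic frequencies too. Vibrations keep half a quantum each even at absolute zero: the zero-point energy; its change on the way to the saddle point goes into the barrier. 7.7 kcal/mol in electronic energy, 8.3 kcal/mol with zero-point energy: a correction of +0.6 kcal/mol. 615 reactions of the class are counted: their median correction is +1.0 kcal/mol, and four of five run from +0.7 kcal/mol to +1.3 kcal/mol. Adding 1.0 kcal/mol to the electronic barrier of each of these reactions gave the one with zero-point energy to within 0.3 kcal/mol in at least four cases in five: the margin to keep. Here: 7.7 kcal/mol plus 1.0 kcal/mol makes 8.7 kcal/mol, against 8.3 kcal/mol computed: 0.4 kcal/mol apart, outside the margin. A basis as small as def2-SVP describes oxidised sulfur poorly. B3LYP-D3(BJ)/def2-SVP puts this step's electronic barrier too low: on the same geometries ωB97M-V/def2-TZVP gives 16.8 kcal/mol.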